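`C[C:3]1=[CH:8][CH:5]=[CH:4]C1.O=C[C:2](Br)=[CH2:7]`

Notes to self, one swap only. The group on C3 of the five-membered diene ring is methyl in `CC1=CC=CC1` and methoxy in `COC1=CC=CC1`. The other reactant is `[CH2:7]=[C:2](Br)C=O` in both reactions, with a methylene end at C7, while C2 carries the bromine and the aldehyde group. The methyl case, atoms labelled, is `C[C:3]1=[CH:8][CH:5]=[CH:4]C1.O=C[C:2](Br)=[CH2:7]>>C[C@:3]12C[C@H:4]([CH:5]=[CH:8]1)[C@@:2](Br)(C=O)[CH2:7]2`; the methoxy case carries the same labels.

Where does the swap sit relative to the reacting atoms? Right on one of them. C3 gains a bond: C3-C7 forms, and C4-C2 forms in the same step. Meanwhile C8-C5 rises to a double bond, and C3-C8, C5-C4 and C7-C2 each drop to a single bond. The reacting atoms form a ring of six atoms at the transition state, which in both members is exo, with the aldehyde carbonyl group s-cis to the C7-C2 double bond.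

Questions to keep open. What does the swap do to the barrier? Which new bond has come further in each member, and how evenly do the bonds change? What charge sits on the atoms of the bond at the changed carbon? Where does the step end?

Barrier, then. For all the energies in these notes, what follows is electronic energy at ωB97M-V/def2-TZVP on geometries from B3LYP-D3(BJ)/def2-SVP in the gas phase wherever nothing else is named, with each barrier counted from the separated molecules. The swap has a plain effect here: going from the methyl member to the methoxy member raises the barrier in electronic energy above the separated molecules at ωB97M-V/def2-TZVP//B3LYP-D3(BJ)/def2-SVP in the gas phase by 1.8 kcal/mol, from 10.5 kcal/mol to 12.3 kcal/mol.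

Now to the two transition states, one at a time. For this part, charges are IAO charges and bond orders are Wiberg bond orders in the IAO basis, at B3LYP-D3(BJ)/def2-SVP. On overall position along the path, the transition state is early in both members.

The group stands on C3. The bond to ask about next is C3-C7, set against its partner C4-C2. For the pair of new bonds, C3-C7 is further along than C4-C2 at the transition state of the methyl member, and at the transition state of the methoxy member, C4-C2 is less advanced than C3-C7. How evenly do the bonds change in each? Here the synchronicity at the transition state of the methoxy member, 0.65, is larger than that at the transition state of the methyl member, 0.57.

Some things can be set aside at once: the two members are about the same in the mean share of their change in bond order that the two forming bonds have made, the charge on C4 and the charge on C2, all at the transition state.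

The charges at the two ends of C3-C7 are where to look next. At the carbon carrying the group, the charge on C3 at the transition state of the methyl member, 0.06 e, is more negative than that at the transition state of the methoxy member, 0.23 e. At the methylene end, the charge on C7 at the transition state of the methyl member, -0.24 e, is more positive than that at the transition state of the methoxy member, -0.27 e.

Then the far end of the step, the finished bicyclic products. Here the reaction energy in electronic energy between the separate, relaxed molecules of the two sides at ωB97M-V/def2-TZVP//B3LYP-D3(BJ)/def2-SVP in the gas phase for the methyl member, -31.8 kcal/mol, is lower than that for the methoxy member, -28.4 kcal/mol.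

And the level used for the geometries? There, the barrier in electronic energy above the separated molecules at B3LYP-D3(BJ)/def2-SVP in the gas phase for the methyl member, 3.9 kcal/mol, is lower than that for the methoxy member, 6.0 kcal/mol.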